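Start with the groups around the reacting atoms, and keep the drawn reaction in front of you: `COC(=O)[C@]1(CO)C[C@H:4]2[CH:5]=[CH:7][C@@H:6]1[C:9](=O)[O:8]2>>O=[C:9]=[O:8].COC(=O)[C@]1(CO)C[CH:4]=[CH:5][CH:7]=[CH:6]1`. The step drawn here, read from left to right, is a retro-Diels-Alder loss of carbon dioxide from the bicyclic adduct of a 2-pyrone and an alkene. What sits at C4? It carries one hydrogen, the ring oxygen O8, the alkene carbon C5 and a methylene group. And at C6? You find one hydrogen, the carbonyl carbon C9, the alkene carbon C7 and a quaternary carbon that bears a methyl ester group and a hydroxymethyl group. That quaternary carbon is also bonded to the methylene group. Between the bridgeheads C4 and C6 you can count three bridges of two atoms each: C5 and C7 with their double bond, C9 and O8 as a ring ester, and the methylene group with the quaternary carbon. Which bonds must break? Two of them: C6-C9 and C4-O8, the links that tie the ester bridge to the bridgeheads. That bridge leaves as carbon dioxide, in which O8-C9 rises to a double bond beside the carbonyl oxygen that C9 already carried. And what is new in the six-membered carbocycle left behind? C5-C4 rises to a double bond, C6-C7 rises to a double bond, and C7-C5 drops to a single bond between them. C4 and C6 are now alkene carbons, each with one hydrogen. Gas phase, electronic energies, barriers from the reactant at its lowest located minimum; the geometries come from B3LYP-D3(BJ)/def2-SVP. Between B3LYP/def2-SVP and B3LYP-D3(BJ)/def2-SVP this step's barrier moves by -0.6 kcal/mol: from 35.0 kcal/mol to 34.4 kcal/mol. That move has a median of -0.3 kcal/mol in its class (244 steps computed alike) and runs from -0.7 kcal/mol to +0.2 kcal/mol in eight of ten: this step lies inside that span. The class's median move is small, -0.3 kcal/mol, so it is the allowance that counts; for a next step of this class computed alike, add the class's median to its barrier at B3LYP/def2-SVP and allow 0.5 kcal/mol either way for the barrier at B3LYP-D3(BJ)/def2-SVP: the sum lay that near in eight of ten or more of the steps counted. Left as it stands, this step's 35.0 kcal/mol at B3LYP/def2-SVP lies 0.6 kcal/mol from its barrier at B3LYP-D3(BJ)/def2-SVP; the class's median added gives a sum of 34.7 kcal/mol, 0.3 kcal/mol away: within the allowance. This step belongs to the 244 steps counted.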